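`COC(=O)c1cc[c:8](-[c:9]2[n:3][o:1][c:6](=O)[o:2]2)cc1>>COC(=O)c1cc[c:8]([N:3]=[C:9]=[O:2])cc1.O=[C:6]=[O:1]`

`O=[c:6]1[o:1][n:3][c:9](-[c:8]2ccccn2)[o:2]1>>O=[C:6]=[O:1].c1cc[c:8]([N:3]=[C:9]=[O:2])nc1`

Each of the two reactions drawn here, read from left to right, is a loss of carbon dioxide from a dioxazolone to an isocyanate (the Lossen type).

The 4-(methoxycarbonyl)phenyl member and the 2-pyridyl member differ in one group, the aromatic ring on C9. In the 4-(methoxycarbonyl)phenyl member this is a benzene ring attached through C8, and the ring carbon para to C8 carries a methyl ester group. In the 2-pyridyl member it is a pyridine ring, also attached through C8, and the ring nitrogen is bonded directly to C8. The remainder of each reactant is the same five-membered heterocycle, whose ring runs from C9 through N3, O1, C6 and O2 back to C9. C9 is double-bonded to N3, and C6 carries an exocyclic carbonyl oxygen. Both reactions change the same bonds. C8-N3 forms, while C8-C9, N3-O1 and C6-O2 break. C9-O2 rises to a double bond, and O1-C6 rises to a double bond. C8 is itself a reacting atom, with one bond formed and one broken. The pyridine nitrogen stands next to this reacting atom, and the ester group stands further off, across the benzene ring. Each reaction gives two molecules: carbon dioxide, built from C6, O1 and the exocyclic oxygen, and an isocyanate, in which the chain of N3, C9 and O2 is bonded to C8 of the unchanged aromatic ring.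

The zero of both barriers is the reactant at its lowest located minimum; the geometries come from B3LYP-D3(BJ)/def2-SVP for both levels; every barrier below is an electronic energy in the gas phase; at 1.0 kcal/mol or less a gap counts as too close to call.

The barriers at B3LYP/def2-SVP are 42.9 kcal/mol for the 4-(methoxycarbonyl)phenyl member and 41.8 kcal/mol for the 2-pyridyl member; between the two lies a gap of 1.1 kcal/mol, the 2-pyridyl member being the lower.

The 4-(methoxycarbonyl)phenyl member comes to a barrier of 42.6 kcal/mol at B3LYP-D3(BJ)/def2-SVP, the 2-pyridyl member to one of 41.5 kcal/mol; the 2-pyridyl member's is the lower by 1.1 kcal/mol.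

The barriers move by -0.3 kcal/mol for the 4-(methoxycarbonyl)phenyl member and by -0.3 kcal/mol for the 2-pyridyl member between B3LYP/def2-SVP and B3LYP-D3(BJ)/def2-SVP; the gap, the 2-pyridyl member's barrier less the 4-(methoxycarbonyl)phenyl member's, stays at -1.1 kcal/mol: unchanged to the tenth.

Taking the counted pairs of the class together, 269 pairs of 190 reactions, the sizes of the moves have these medians: 0.3 kcal/mol for a barrier, 0.1 kcal/mol for a gap; for eight of ten gaps the move is 0.2 kcal/mol or less; where the gap is called at B3LYP/def2-SVP, in 61 pairs, the order holds at B3LYP-D3(BJ)/def2-SVP in 48, turns in none and is too close to call in 13; this pair is among those counted.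

Turning to a further pair of the class, the estimate of the gap at B3LYP-D3(BJ)/def2-SVP is the gap at B3LYP/def2-SVP, to within 0.2 kcal/mol in eight cases of ten; a single barrier is another matter: its median move, 0.3 kcal/mol, is at least twice the gap's, 0.1 kcal/mol; what is counted is what the change of level does to a pair's gap, not the error of either level.

This pair's own move of the gap, 0.0 kcal/mol, lies within the 0.2 kcal/mol that covers eight cases of ten; and the order stands: the lower barrier is the 2-pyridyl member's at B3LYP/def2-SVP and at B3LYP-D3(BJ)/def2-SVP.

How often such an estimate holds was counted on some computed cases of the class; for further cases it may hold less often.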